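How high is the barrier for this step? Turn first to the drawing.

`[Pd+:4]<-1([CH2:1][CH2:3]c2ccc(NC3C[C@@H](C)[C@@H](C(C=3)=O)C(OC)=O)nc2)<-[P:2](C)(CCC[P:6]1(C)C)C>>[PdH+:4]<-1<-2(<-[CH2:1]=[CH:3]1c1cnc(cc1)NC1=CC([C@H]([C@@H](C1)C)C(=O)OC)=O)<-[P:6](CCC[P:2]2(C)C)(C)C`

In kind, the step is a beta-hydride elimination at cationic palladium. In the drawing Pd4-H3 forms while C3-H3 breaks; C3 joins Pd4 as part of the bound alkene. OrbMol v2 (a neural network potential) gave the coordinates and energies. What sits on the metal? In the starting complex Pd4 holds bis(dimethylphosphino)propane, and its chain closes a six-membered ring through Pd4. The drawing omits it, but at the start H3 and C3 are already held by Pd4, an agostic contact. At the start C1 stands across Pd4 from P2, at the end the former H3 from P6, and no rearranged form was examined. C3 carries a pyridine ring, and the carbon beside that ring's nitrogen bears an amino link to a six-membered enone ring with a methyl group and a methyl ester.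

The forecaster had a note on the starting form, the drawing and the kind of step, and no number. It reasoned that H3 already sat on the cationic metal, so only a short slide of H3 from C3 to Pd4 was needed and the barrier would be small. It judged that the electrophilic metal already stretched C3-H3, and that electrons from the metal, fed by the electron-rich diphosphine, would help to cleave that bond. Yet P6 would stand opposite the incoming H3 and weaken its hold on Pd4, which it took to push the end uphill and make the saddle point fairly late. The alkene would also be held more weakly than the alkyl had been, at a further cost. The pyridine ring on C3, it thought, would pay a little back by conjugating with the forming alkene, while the distant aminocyclohexenone stayed a spectator. It drew its geometries from a comparison of typical agostic and hydride distances.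

How far does H3 travel from C3? C3-H3 is 1.19 Å in the reactant form and 1.69 Å in the transition structure. On C3-H3 at the saddle the forecaster named 1.55 Å, which is 0.14 Å too short. And how far along is its arrival at the metal? Pd4-H3 passes from 1.59 Å at the saddle to 1.57 Å in the product form. The forecast of 1.58 Å for Pd4-H3 in the transition state was 0.01 Å too short. What do the carbons do meanwhile? Pd4-C3 is 2.34 Å in the reactant form and 2.30 Å in the transition structure. Pd4-C1 runs from 2.03 Å through 2.14 Å in the transition state to 2.32 Å. C1-C3 reads 1.41 Å at the saddle point, against 1.50 Å in the reactant form and 1.36 Å in the product form. And the phosphorus atoms? Pd4-P2 goes from 2.35 Å through 2.29 Å at the transition state to 2.24 Å. Pd4-P6 passes from 2.25 Å through 2.32 Å in the transition structure to 2.36 Å. In the reactant form the angle C1-Pd4-P6 is 93°, at the saddle point 94°, in the product form 90°.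

OrbMol v2 imitates ωB97M-V/def2-TZVPD; a small network taught at this level on like steps corrected its electronic energies. The complex bears a single positive charge, and the counterion was left out. The scale is gas-phase electronic energy, from the starting minimum. The opening question has its answer in a climb of 4.5 kcal/mol to the saddle point. The barrier is that of a single initial conformer. For the barrier the forecast came to 6.0 kcal/mol, 1.5 kcal/mol too high. Where does the step end? Counted from the start, the final form is 1.6 kcal/mol higher. The guess of 4.0 kcal/mol for the end minus the start ended up 2.4 kcal/mol too high. How much weight can these energies carry? One barrier of the step, forward or back, is near the error of the method. Zero-point energy is not part of the electronic energies, and a hydrogen moves in this step.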